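Exam question: what happens to the atoms, from the reactant end to the product end, when the two molecules of this reaction combine, and how high is the barrier on the way?

The reaction as drawn is `c1ccc([C:2]#[N+:4][CH2-:9])cc1.CC[C:3]#[CH:1]>>CC[C:3]1=[CH:1][CH2:9][N:4]=[C:2]1c1ccccc1`.

At the reactant end stand two separate molecules. One carries a phenyl group on C2; C2 is triple-bonded to N4, and N4 is bonded to C9, a methylene end. The formal charges are plus on N4 and minus on C9. The other has a triple bond between C3 and C1; C3 carries an ethyl group and C1 a hydrogen atom.

The right side of the arrow shows one molecule with a five-membered ring, which holds one nitrogen atom and four carbon atoms. The phenyl group and the ethyl group stand on neighbouring ring carbons. Every atom of the two molecules is found again there, and no hydrogen atom changes its place.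

Two bonds form. C2-C3 joins the carbon with the phenyl group to the carbon with the ethyl group. C9-C1 joins the methylene end to the carbon with the hydrogen atom. C3-C1 and C2-N4 are each drawn triple on the left and double on the right. The step drawn here, read from left to right, is a 1,3-dipolar cycloaddition of a nitrile ylide to an alkyne.

Two conventions come in here. Throughout, energies are given in electronic energy at B3LYP-D3(BJ)/def2-SVP in the gas phase and a barrier is counted from the complex of the two partners, unless something else is named. For the bonds, the charges are IAO charges and the bond orders are of Wiberg's kind, in the IAO basis.

The atom pairs to watch are C2 with C3 and C9 with C1. In the calculation, the point at 3% of the stretch of the path in which the bonds change has an electronic energy at B3LYP-D3(BJ)/def2-SVP in the gas phase of 8.2 kcal/mol above the complex of the two partners, with 2.71 Å for C2-C3 (bond order 0.06), 2.81 Å for C9-C1 (0.06).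

Where does the transition state lie? The transition state lies at 28% of the stretch of the path in which the bonds change.

How high does it stand? The climb comes out as a 12.0 kcal/mol barrier in electronic energy above the complex of the two partners at B3LYP-D3(BJ)/def2-SVP in the gas phase. Beside it stands a 13.6 kcal/mol barrier in electronic energy above the complex of the two partners at ωB97M-V/def2-TZVP//B3LYP-D3(BJ)/def2-SVP in the gas phase.

Is this transition state early, central or late? Early or late is judged here by the bond orders: on average the two forming bonds have come 20% of their way at the transition state (early under 40%, late over 60%), which makes it early; the place on the way, in per cent of the stretch, is a second measure. Along the path the bonds change in one stage.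

Once more the pairs to read are C2 with C3 and C9 with C1. Along the computed path, the point at 51% of the stretch of the path in which the bonds change has an electronic energy at B3LYP-D3(BJ)/def2-SVP in the gas phase of 1.6 kcal/mol above the complex of the two partners, with 2.27 Å for C2-C3 (bond order 0.50), 2.08 Å for C9-C1 (0.60).

The point at 51% of that stretch is not the path's end: its energy stands 86.7 kcal/mol above the minimum at the product end of the path. The calculation gives a reaction energy of -85.1 kcal/mol in electronic energy between the minima at the two ends of the path at B3LYP-D3(BJ)/def2-SVP in the gas phase.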